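Take this step, class, and copy it down: `CC[C:2](C)=[N+:4]=[N-:1].C/[CH:6]=[CH:7]\OC(F)(F)F>>CC[C@:2]1(C)[N:4]=[N:1][C@H:6](C)[C@@H:7]1OC(F)(F)F`. The forecaster reasoned straight away that the ethyl and methyl groups on C2 should make that carbon a strongly nucleophilic end. The step drawn here, read from left to right, is a 1,3-dipolar cycloaddition of a diazo compound to an alkene. Partner A is `CC[C:2](C)=[N+:4]=[N-:1]`, which bears N1, C2 and N4, and partner B is `C/[CH:6]=[CH:7]\OC(F)(F)F`, which bears C6 and C7.

What can you read off the drawing alone? C2 bonds to C7 and N1 bonds to C6, so a ring of five atoms closes through C2, N4, N1, C6 and C7. Two bonds form. C2-N4 drops to a single bond, and C7-C6 drops to a single bond. C2 carries the ethyl and methyl groups, C6 carries a methyl group, and C7 carries the trifluoromethoxy group.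

Now, how high should the climb be? The forecaster reasoned that the groups on C2 and C7 should push the barrier up. It judged that the trifluoromethyl group should dampen the donating power of the oxygen and, probably mistakenly, that this should weaken the match between the two partners: a nucleophilic diazo compound usually pairs better with a less electron-rich alkene. The forecaster expected a further cost for organising two partners into one arrangement.

And the lengths? The forecaster reasoned that C2-C7 should be the longer of the two forming bonds, because of the groups on both of its carbons. It expected the small terminal nitrogen to give a shorter N1-C6. The transition state should be early, with both forming bonds still long.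

Now turn to the calculation and take these questions one at a time. Is there a saddle point for this step? The calculation locates one, with a single imaginary frequency of 436i cm-1.

How long is the new carbon-carbon contact there? You find a C2-C7 distance of 2.26 Å at the transition state, and the forecast of 2.30 Å for C2-C7 was 0.04 Å too long, which counts as a hit. Move across the ring to the other contact: the optimised structure has an N1-C6 distance of 2.25 Å. The forecast of 2.15 Å for N1-C6 was 0.10 Å too short, which counts as a hit. For scale, set those distances beside a C2-C7 distance of 1.54 Å at the product end of the path and an N1-C6 distance of 1.49 Å.

How far have the bonds come? You need one definition for that: by bond order is meant the Wiberg bond order in the IAO basis, by charge the IAO charge, at B3LYP-D3(BJ)/def2-SVP. The bond order of C2-C7 at the transition state, 0.33, and that of N1-C6, 0.30, are about the same. In terms of progress, C2-C7 stands at 34% of its change in bond order at the transition state, and N1-C6 stands at 31% of its change in bond order. On average the two forming bonds stand at 33% of their change in bond order. The blind forecast that the transition state would be early holds: this is an early transition state. The step also has a synchronicity of 0.95 at the transition state. Look next at the bonds already present in the two partners, where the transition state has C2-N4 with a bond order of 1.26 at the transition state, C7-C6 with a bond order of 1.55 and N4-N1 with a bond order of 2.25.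

What about the frontier orbitals of the two partners? The gap from the HOMO of partner B to the LUMO of partner A at B3LYP-D3(BJ)/def2-SVP, 6.0 eV, is larger than the gap from the HOMO of partner A to the LUMO of partner B at B3LYP-D3(BJ)/def2-SVP, 5.6 eV.

Before we talk about energies, you need the convention: unless something else is named, an energy here is a free energy (low modes after Grimme, 1 atm) at ωB97M-V/def2-TZVP on geometries from B3LYP-D3(BJ)/def2-SVP in the gas phase and a barrier is counted from the complex of the two partners. Which partner pays for reaching the geometry of the saddle point? The electronic distortion energy of partner A at B3LYP-D3(BJ)/def2-SVP in the gas phase, 18.1 kcal/mol, is larger than that of partner B, 9.7 kcal/mol.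

And what does the whole step deliver? The calculation has a reaction energy of -31.2 kcal/mol between the minima at the two ends of the path, in free energy (low modes after Grimme, 1 atm) at ωB97M-V/def2-TZVP//B3LYP-D3(BJ)/def2-SVP in the gas phase.

That leaves the question we began with: how high is the climb from the complex? Level after level on the same structures (the saddle point and the minima on both sides, from B3LYP-D3(BJ)/def2-SVP), the barrier in free energy (low modes after Grimme, 1 atm) above the complex of the two partners in the gas phase reads 19.4 kcal/mol at B3LYP-D3(BJ)/def2-SVP, 19.7 kcal/mol at M06-2X/6-31G(d), 18.8 kcal/mol at PBE0-D3(BJ)/def2-TZVP, 21.5 kcal/mol at ωB97X-D/def2-SVP and 20.3 kcal/mol at ωB97M-V/def2-TZVP. The blind forecast of 25.0 kcal/mol for the barrier in free energy (low modes after Grimme, 1 atm) above the complex of the two partners at ωB97M-V/def2-TZVP//B3LYP-D3(BJ)/def2-SVP in the gas phase was 4.7 kcal/mol too high.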